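`C[Si](C)(C)[C:2]1=[CH:8][C@H:3]2[CH:4]=[CH:6][C@@H:1]1[CH2:5][CH2:11]2`

The bonds C3-C11 and C1-C5 have to break in the step drawn as `C[Si](C)(C)[C:2]1=[CH:8][C@H:3]2[CH:4]=[CH:6][C@@H:1]1[CH2:5][CH2:11]2>>C[Si](C)(C)[c:2]1[cH:8][cH:3][cH:4][cH:6][cH:1]1.[CH2:5]=[CH2:11]`. As drawn, from left to right, this step is a retro-Diels-Alder loss of an alkene from a bicyclooctadiene to an arene. The reactant is a bicyclic diene with C1 and C3 as its bridgeheads, each carrying one hydrogen. Three bridges join these two atoms: C2 and C8 linked by a double bond, C6 and C4 linked by a double bond, and the saturated two-carbon bridge of C5 and C11. The trimethylsilyl group stands on C2, the alkene carbon bonded to C1, while C8, bonded to C3, carries a hydrogen. C5 and C11 are methylene carbons, bonded to each other and to one bridgehead each, C5 to C1 and C11 to C3. The saturated bridge leaves as ethene, in which C5-C11 rises to a double bond. The remaining six carbons form the ring of trimethylsilylbenzene, the other product: C3-C8, C3-C4, C2-C1 and C1-C6, drawn single in the reactant, gain double-bond character, and C8-C2 and C6-C4, drawn double there, end as ring bonds of the arene. A barrier is counted from the reactant at its lowest located minimum; barriers are told in electronic energy, at B3LYP-D3(BJ)/def2-SVP; a solvent model enters by single points alone, on the geometries optimised in the gas phase. This step's barrier is 29.7 kcal/mol in the gas phase and 29.4 kcal/mol in a conductor-like polarizable continuum model of toluene; the shift with the change of medium is -0.3 kcal/mol. With 158 steps of this class counted, eight of ten shifts lie from -0.6 kcal/mol to -0.1 kcal/mol, around a median of -0.4 kcal/mol; this step belongs to those counted and lies within that span. As for a further step of this class, the barrier in the conductor-like model of toluene is estimated as the one in the gas phase less 0.4 kcal/mol; the margin that goes with the estimate is 0.3 kcal/mol, the span's greatest distance from the median; the margin is as wide as the shift scatters in the class and says nothing of a model's accuracy; more than half of the median shift is margin here (0.3 kcal/mol of 0.4 kcal/mol): the direction carries to a further step, the size much less so. On the present step 29.7 kcal/mol less 0.4 kcal/mol comes out at 29.3 kcal/mol, while the conductor-like model of toluene gives 29.4 kcal/mol, so that 0.1 kcal/mol lies between the two, inside the margin; the barrier in the gas phase, left as it is, lies 0.3 kcal/mol from the value computed in the conductor-like model of toluene.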